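`[CoH:4]<-1(<-[CH2:6]=[CH:3]1[C@](O)(C)C/C=C/C(C)(O)C)(<-[C-:5]#[O+])(<-[C-]#[O+])<-[P:2](C)(C)c1ccccc1`

Next to the metal sit H4, a hydride, and a side-on vinyl group made of C6 and C3. C3 carries a tertiary alcohol carbon, and the chain from there runs through an alkene to another tertiary alcohol. C5 is the carbon of a carbonyl, and P2 is the phosphorus of the phosphine. Here is the step: `[CoH:4]<-1(<-[CH2:6]=[CH:3]1[C@](O)(C)C/C=C/C(C)(O)C)(<-[C-:5]#[O+])(<-[C-]#[O+])<-[P:2](C)(C)c1ccccc1>>[Co:4](<-[C-:5]#[O+])(<-[C-]#[O+])(<-[P:2](c1ccccc1)(C)C)[CH2:6][CH2:3][C@@](C)(O)C/C=C/C(C)(O)C`. An arrow in the drawing shows a ligand atom that lends electrons to the metal, and neighbouring carbons with arrows are held side-on as one unit. The ligands of Co4 at the start include dimethylphenylphosphine and two carbon monoxide ligands. In kind, the step is an insertion of an alkene into a cobalt-hydrogen bond that gives the linear alkyl. C3-H4 forms while Co4-H4 and Co4-C3 turn into an agostic contact. At the end H4 and C3 are held by Co4 in an agostic contact that is not drawn. The source of both energies and geometries is OrbMol v2 (a neural network potential); OrbMol v2 approximates ωB97M-V/def2-TZVPD, and a small network taught at this level on similar steps corrected geometries and energies alike. All three points were computed with paired spins, as a singlet.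

The forecaster was given the structures, the type of step, the method and a remark on the start, and no number. The forecaster judged the hydrogen shift itself cheap, with a mobile H4 lying near C3, and it placed the main cost in turning the alkene into the plane of the Co4-H4 bond, toward the phosphine and the carbonyls. It reasoned that the tertiary alcohol carbon on C3 had to squeeze past those ligands, while small H4 and the unhindered C6 eased the way, and it expected a moderate barrier. It judged that the electron-rich phosphine firmed the hold of the metal on the alkene in the start, adding slightly to that barrier. It added that the carbonyls made H4 less hydridic yet left the metal eager for the alkene. It reasoned that the product gained Co4-C6 and C3-H4 but lost Co4-H4 and the alkene hold, leaving a gap on the metal. It expected that gap to be partly filled by an agostic contact or by the hydroxyl oxygen closing a chelate ring, and with the relief of crowding it called the step slightly downhill. It pictured the saddle point as early to central, with Co4-H4 stretched only a little and C3-H4 still long.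

Barriers count from the starting form, as gas-phase electronic energy. The computation returns a climb of 7.5 kcal/mol to the saddle point. One starting conformer stands behind the barrier. Counted from the start, the final form is 2.2 kcal/mol lower. That leaves a return barrier of 9.7 kcal/mol. The electronic energies contain no zero-point energy, while a hydrogen moves in this step.

Now the shape of the path. At the start the alkene lies across the line from Co4 to H4, and at the transition state it is still partly turned. At the start P2 stands beside H4 on Co4, and at the end it still stands beside H4. Follow H4 first. At the top of the barrier C3-H4 is 1.68 Å, in the final form 1.17 Å. Co4-H4 is 1.49 Å at the top of the barrier, against 1.47 Å in the starting form and 1.75 Å in the final form. Then come the carbons of the vinyl group. Co4-C3 moves from 2.06 Å through 2.12 Å at the top of the barrier to 2.22 Å. Co4-C6 passes from 2.06 Å at the top of the barrier to 1.95 Å in the final form. In the starting form C3-C6 is 1.40 Å, at the top of the barrier 1.40 Å, in the final form 1.50 Å. The angle C6-Co4-H4 is 89° at the top of the barrier. The other ligands on the metal go along with this. Co4-P2 measures 2.21 Å at the top of the barrier, against 2.16 Å in the starting form and 2.24 Å in the final form. At the top of the barrier Co4-C5 reads 1.76 Å; it is 1.81 Å in the starting form and 1.74 Å in the final form. Forms with the ligands rearranged were not computed. No other reactive group of the molecule was tried.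

Set the forecast beside these figures. On the barrier the forecaster gave 12.0 kcal/mol, which is 4.5 kcal/mol too high. For end minus start the forecast came to -4.0 kcal/mol, 1.8 kcal/mol too low. For C3-H4 at the transition state the guess, 1.68 Å, equals what was computed. The guess for Co4-H4 at the transition state, 1.53 Å, ended up 0.04 Å too long. Which carbon ends on cobalt was set by the drawing and not found by the calculation.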